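On seeing the structures, the forecaster thought of two partners whose substituents would do nothing much to the reacting atoms. The forecaster reasoned that the benzyl group is joined to its nitrogen through a saturated carbon. It reasoned likewise that the methoxymethyl arm is kept from the double bond by a saturated carbon. The forecaster concluded that both frontier gaps would be wide, and it expected a sluggish cycloaddition with a barrier to suit. For the geometry, the forecaster argued that the substituted nitrogen and the substituted carbon would find each other with greater difficulty than the two unsubstituted ends. It therefore expected the distance between the substituted atoms to be the longer of the two at the saddle point. As to position, the forecaster judged that the energy released would be moderate, and it guessed a central transition state.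

What has to be known before any of this can be tested? First, who is who: partner A is `[N-:1]=[N+:3]=[N:6]Cc1ccccc1`, which bears N1, N3 and N6, and partner B is `[CH2:5]=[CH:7]COC`, which bears C5 and C7. The whole change, with labels, is `c1ccc(C[N:6]=[N+:3]=[N-:1])cc1.COC[CH:7]=[CH2:5]>>COC[C@H:7]1[N:6](Cc2ccccc2)[N:3]=[N:1][CH2:5]1`. Read from the drawing, two new bonds close a ring of five atoms: N6-C7 forms, and N1-C5 forms. C7 carries the methoxymethyl arm and N6 the benzyl group; C5 is the methylene end of the alkene and N1 the free end of the azide. The drawn double bonds C7-C5 and N6-N3 each drop to a single bond in the product.

How long are the new bonds at the saddle point? Take the bond between the substituted atoms. The calculation places N6-C7 at 2.19 Å at the transition state, and the forecast of 2.35 Å for N6-C7 is 0.16 Å longer than the calculated value. What of the other end of the ring? There the calculation gives N1-C5 at 2.13 Å, and the forecast of 2.15 Å for N1-C5 is 0.02 Å longer than the calculated value and counts as a hit. For the end of the journey, the calculation finds N6-C7 at 1.47 Å at the product end of the path and N1-C5 at 1.48 Å.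

Lengths alone do not say how much bonding there is, so a second measure is needed, and its meaning has to be fixed: by bond order is meant the Wiberg bond order in the IAO basis, by charge the IAO charge, at B3LYP-D3(BJ)/def2-SVP. On that measure the calculation gives N6-C7 with a bond order of 0.30 at the transition state and N1-C5 with a bond order of 0.37. Do the old bonds still stand? The calculation shows C7-C5 with a bond order of 1.56, N6-N3 with a bond order of 1.44 and N1-N3 with a bond order of 2.07. How evenly do all these changes run? The calculation gives a synchronicity of 0.91 at the transition state, and along the path the bonds change in one stage. Does charge pass between the molecules? According to the calculation, partner A has taken up 0.06 e of charge at the transition state.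

The frontier orbitals were the ground of the energy estimate, so what are the gaps? By the calculation, the gap from the HOMO of partner A to the LUMO of partner B at B3LYP-D3(BJ)/def2-SVP, 7.3 eV, is larger than the gap from the HOMO of partner B to the LUMO of partner A at B3LYP-D3(BJ)/def2-SVP, 6.0 eV.

Now to the energies, and the convention must be set out beforehand: barriers are counted from the separated molecules; unless something else is named they are given in electronic energy, in the gas phase, at ωB97M-V/def2-TZVP//B3LYP-D3(BJ)/def2-SVP. What does it cost to bring each molecule into its saddle-point shape, and what is given back? At the level of the geometry, the calculation finds that the 22.3 kcal/mol of electronic energy to distort partner A, the 6.9 kcal/mol of electronic energy to distort partner B and the electronic interaction energy of -19.0 kcal/mol between them add up to the barrier of 10.2 kcal/mol in electronic energy above the separated molecules at B3LYP-D3(BJ)/def2-SVP in the gas phase. What lies at the far side of the step? The calculation gives a -35.2 kcal/mol reaction energy in electronic energy between the separate, relaxed molecules of the two sides at ωB97M-V/def2-TZVP//B3LYP-D3(BJ)/def2-SVP in the gas phase. And how high is the climb itself? The calculation gives a barrier of 17.7 kcal/mol in electronic energy above the separated molecules at ωB97M-V/def2-TZVP//B3LYP-D3(BJ)/def2-SVP in the gas phase; the blind forecast of 22.0 kcal/mol for the barrier in electronic energy above the separated molecules at ωB97M-V/def2-TZVP//B3LYP-D3(BJ)/def2-SVP in the gas phase lies 4.3 kcal/mol over the calculated value.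

One question remains: where along the way from reactants to product does the saddle point stand? By the calculation, the two forming bonds have made 34% of their change in bond order on average at the transition state. On the position of the transition state: the blind forecast that the transition state would be central does not hold: the saddle point is early.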